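Student: How high is the barrier for this acyl shift, and how much does the number move when the level of theory changes?

Let us begin with the drawing of the starting material, `C=C[C:6](=O)[CH:1](C)[C-:5]=[NH2+:9]`. C1 is a carbon that bears a hydrogen and a methyl group, and it is bonded to two further carbons. One is C6, the carbonyl carbon, which carries its oxygen and a vinyl group. The other is C5, drawn with a negative formal charge and a double bond to N9; N9 holds two hydrogens and the positive formal charge. C5 has only these two neighbours, C1 and N9.

Now the product, `C=C[C:6](=O)/[C:5]([NH2:9])=[CH:1]\C`. The carbonyl carbon with its oxygen and its vinyl group has moved over by one atom. C6-C1 breaks, and C6-C5 forms. In the drawing, C5-N9 drops to a single bond, leaving a neutral amino group on C5, and C5-C1 rises to a double bond. The formal charges are gone. C1 keeps its hydrogen and its methyl group.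

What does the saddle point look like? C6 is on its way from C1 to C5, and these two are themselves bonded, so the reacting atoms C1, C5 and C6 form a ring of three atoms at the saddle point.

The open questions are these. How high is the climb to that ring? How does the value move when the dispersion term is taken out, and when the energies are taken at other levels on the same optimised structures?

A convention comes before any energy: unless something else is named, an energy here is an electronic energy at B3LYP-D3(BJ)/def2-SVP in the gas phase, and a barrier is counted from the minimum at the reactant end of the path.

For the step itself, the calculation finds a barrier in electronic energy above the minimum at the reactant end of the path at B3LYP-D3(BJ)/def2-SVP in the gas phase that comes to 20.8 kcal/mol. The other end of the path lies at a reaction energy of -32.9 kcal/mol in electronic energy between the minima at the two ends of the path at B3LYP-D3(BJ)/def2-SVP in the gas phase.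

Next, the same level with the dispersion term left out. Single points on the optimised structures yield a barrier in electronic energy above the minimum at the reactant end of the path at B3LYP/def2-SVP//B3LYP-D3(BJ)/def2-SVP in the gas phase that comes to 20.6 kcal/mol. As for the correction, at B3LYP-D3(BJ)/def2-SVP, in electronic energy, the D3(BJ) dispersion term moves the barrier, counted from the minimum at the reactant end of the path, by 0.2 kcal/mol, which counts as about the same.

Then come the two levels with the other basis set. For one of them the result is a barrier in electronic energy above the minimum at the reactant end of the path at M06-2X/def2-TZVP//B3LYP-D3(BJ)/def2-SVP in the gas phase that comes to 22.6 kcal/mol, with a reaction energy of -31.0 kcal/mol in electronic energy between the minima at the two ends of the path at M06-2X/def2-TZVP//B3LYP-D3(BJ)/def2-SVP in the gas phase. As a shift, set against B3LYP-D3(BJ)/def2-SVP, M06-2X/def2-TZVP//B3LYP-D3(BJ)/def2-SVP raises the barrier, counted from the minimum at the reactant end of the path, by 1.8 kcal/mol, both in electronic energy in the gas phase.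

For the remaining one, the computed result is a barrier in electronic energy above the minimum at the reactant end of the path at ωB97M-V/def2-TZVP//B3LYP-D3(BJ)/def2-SVP in the gas phase that comes to 24.6 kcal/mol, and beside it stands a reaction energy of -28.9 kcal/mol in electronic energy between the minima at the two ends of the path at ωB97M-V/def2-TZVP//B3LYP-D3(BJ)/def2-SVP in the gas phase. Set against B3LYP-D3(BJ)/def2-SVP, ωB97M-V/def2-TZVP//B3LYP-D3(BJ)/def2-SVP raises the barrier, counted from the minimum at the reactant end of the path, by 3.8 kcal/mol, both in electronic energy in the gas phase.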